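How much does the barrier of `N#CC[C:1]1=[C:9](F)[C:8](=[O:6])[C:4](=[O:2])[O:10]1>>N#CC[C:1]([C:9](F)=[C:8]=[O:6])=[O:10].[C-:4]#[O+:2]` depend on the level of theory?

Two bonds have to break, O10-C4 and C4-C8, and no bond between new partners has to form. Look at the reactant, `N#CC[C:1]1=[C:9](F)[C:8](=[O:6])[C:4](=[O:2])[O:10]1`, and count its ring: five atoms, namely C1, C9, C8, C4 and O10. C4 is bonded to O10, to C8 and to O2. Cut both of its ring bonds and C4 leaves with O2 as carbon monoxide, `[C-]#[O+]`. What stays behind is the open chain `N#CC[C:1](=[O:10])[C:9](F)=[C:8]=[O:6]`, with the fluorine still on C9 and the cyanomethyl arm still on C1. In the drawing of that chain, O10-C1 rises to a double bond, C9-C1 drops to a single bond, and C8-C9 rises to a double bond; in the carbon monoxide, C4-O2 rises to a triple bond. As drawn, from left to right, this step is a loss of carbon monoxide from a furan-2,3-dione to an alpha-oxoketene.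

Now to your question. The saddle point and the minima on both sides were optimised at B3LYP-D3(BJ)/def2-SVP, and every other level is a single point on those geometries. So we have one saddle point and several levels. How high is the barrier at the geometry's own level? What does each of the other levels give for this same saddle point, and how far is each value from that first one? Before any energy, one convention: unless something else is named, barriers are counted from the reactant at its lowest located minimum and given in electronic energy, in the gas phase, at B3LYP-D3(BJ)/def2-SVP.

Let us take the shifts, one name of functional after another. In the first family, from B3LYP-D3(BJ)/def2-SVP to B3LYP/6-31G(d)//B3LYP-D3(BJ)/def2-SVP the barrier, counted from the reactant at its lowest located minimum, falls by 1.1 kcal/mol; both barriers are in electronic energy in the gas phase. Within that family there is also the dispersion term, and in the calculation, at B3LYP-D3(BJ)/def2-SVP, in electronic energy, the D3(BJ) dispersion term moves the barrier, counted from the reactant at its lowest located minimum, by 0.5 kcal/mol: the two values count as about the same. The next name comes with two basis sets, and we take them in turn. With the first of them, from B3LYP-D3(BJ)/def2-SVP to M06-2X/6-311+G(d,p)//B3LYP-D3(BJ)/def2-SVP the barrier, counted from the reactant at its lowest located minimum, moves by 0.6 kcal/mol: the two values count as about the same; both barriers are in electronic energy in the gas phase. With the second, from B3LYP-D3(BJ)/def2-SVP to M06-2X/def2-TZVP//B3LYP-D3(BJ)/def2-SVP the barrier, counted from the reactant at its lowest located minimum, moves by 0.8 kcal/mol: the two values count as about the same; both barriers are in electronic energy in the gas phase. The last name on our list stands alone: from B3LYP-D3(BJ)/def2-SVP to PBE0-D3(BJ)/def2-SVP//B3LYP-D3(BJ)/def2-SVP the barrier, counted from the reactant at its lowest located minimum, rises by 7.4 kcal/mol; both barriers are in electronic energy in the gas phase.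

Now the barriers themselves, in the same order of levels, starting from the geometry's own level. With the saddle point and the minima on both sides kept as optimised at B3LYP-D3(BJ)/def2-SVP, the barrier in electronic energy above the reactant at its lowest located minimum in the gas phase comes to 28.3 kcal/mol at B3LYP-D3(BJ)/def2-SVP, 27.2 kcal/mol at B3LYP/6-31G(d), 28.8 kcal/mol at B3LYP/def2-SVP, 27.7 kcal/mol at M06-2X/6-311+G(d,p), 29.1 kcal/mol at M06-2X/def2-TZVP and 35.7 kcal/mol at PBE0-D3(BJ)/def2-SVP.

What about the far end of the step, where the chain and carbon monoxide have parted? Here we take the same levels in the same order. The geometry's own level gives a reaction energy that comes to 25.1 kcal/mol in electronic energy between the separate, relaxed molecules of the two sides at B3LYP-D3(BJ)/def2-SVP in the gas phase. Next comes a reaction energy that comes to 22.0 kcal/mol in electronic energy between the separate, relaxed molecules of the two sides at B3LYP/6-31G(d)//B3LYP-D3(BJ)/def2-SVP in the gas phase, and beside it stands a reaction energy that comes to 22.4 kcal/mol in electronic energy between the separate, relaxed molecules of the two sides at B3LYP/def2-SVP//B3LYP-D3(BJ)/def2-SVP in the gas phase. The following name gives a reaction energy that comes to 17.5 kcal/mol in electronic energy between the separate, relaxed molecules of the two sides at M06-2X/6-311+G(d,p)//B3LYP-D3(BJ)/def2-SVP in the gas phase, and with its second basis set, a reaction energy that comes to 18.9 kcal/mol in electronic energy between the separate, relaxed molecules of the two sides at M06-2X/def2-TZVP//B3LYP-D3(BJ)/def2-SVP in the gas phase. The list closes with a reaction energy that comes to 33.6 kcal/mol in electronic energy between the separate, relaxed molecules of the two sides at PBE0-D3(BJ)/def2-SVP//B3LYP-D3(BJ)/def2-SVP in the gas phase.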